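`C=C1N(C)[C@@:6]2(C)[CH-:5][N@@H+:9]12`

Three atoms carry everything that changes here: N9, C5 and C6, joined to one another in the reactant `C=C1N(C)[C@@:6]2(C)[CH-:5][N@@H+:9]12`. As drawn, N9 bears a hydrogen and a positive formal charge, C5 bears a hydrogen and a negative one, and C6 carries a methyl group and the methylated nitrogen. N9-C6 breaks, C6-C5 rises to a double bond, and both formal charges are gone in the product `C=C1N(C)[C:6](C)=[CH:5][NH:9]1`, where a five-membered ring remains. At the saddle point the reacting atoms form a ring of three atoms.

What has to be known before any height is quoted? The convention, to begin with: energies are given in electronic energy at B3LYP-D3(BJ)/def2-SVP in the gas phase, unless something else is named, and a barrier is counted from the minimum at the reactant end of the path. The saddle point and the minima on both sides were optimised at that level, and every other level named below is a single point on those structures.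

How high is the climb at the geometry's own level, and where does the path end? The calculation gives an 8.5 kcal/mol barrier in electronic energy above the minimum at the reactant end of the path at B3LYP-D3(BJ)/def2-SVP in the gas phase. For the product end it gives a reaction energy of -93.9 kcal/mol in electronic energy between the minima at the two ends of the path at B3LYP-D3(BJ)/def2-SVP in the gas phase.

A barrier is always a barrier at some level. How much of this number belongs to the molecule, and how much to the level chosen?

Take away the dispersion term and keep the basis set. The calculation then gives an 8.3 kcal/mol barrier in electronic energy above the minimum at the reactant end of the path at B3LYP/def2-SVP//B3LYP-D3(BJ)/def2-SVP in the gas phase. Against the starting value, in electronic energy in the gas phase, the change from B3LYP-D3(BJ)/def2-SVP to B3LYP/def2-SVP//B3LYP-D3(BJ)/def2-SVP moves the barrier, counted from the minimum at the reactant end of the path, by 0.2 kcal/mol, which counts as about the same. The end of the path comes out with a reaction energy of -93.9 kcal/mol in electronic energy between the minima at the two ends of the path at B3LYP/def2-SVP//B3LYP-D3(BJ)/def2-SVP in the gas phase.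

Next comes a level that differs in both name and basis set. Here the calculation gives an 11.3 kcal/mol barrier in electronic energy above the minimum at the reactant end of the path at M06-2X/def2-TZVP//B3LYP-D3(BJ)/def2-SVP in the gas phase. Set beside the geometry's own level, in electronic energy in the gas phase, the change from B3LYP-D3(BJ)/def2-SVP to M06-2X/def2-TZVP//B3LYP-D3(BJ)/def2-SVP raises the barrier, counted from the minimum at the reactant end of the path, by 2.8 kcal/mol. The same level gives a reaction energy of -89.2 kcal/mol in electronic energy between the minima at the two ends of the path at M06-2X/def2-TZVP//B3LYP-D3(BJ)/def2-SVP in the gas phase.

What does the remaining level say about the same three structures? The calculation gives a 10.6 kcal/mol barrier in electronic energy above the minimum at the reactant end of the path at ωB97M-V/def2-TZVP//B3LYP-D3(BJ)/def2-SVP in the gas phase. It also gives a reaction energy of -87.9 kcal/mol in electronic energy between the minima at the two ends of the path at ωB97M-V/def2-TZVP//B3LYP-D3(BJ)/def2-SVP in the gas phase. As for the distance from the starting value, in electronic energy in the gas phase, the change from B3LYP-D3(BJ)/def2-SVP to ωB97M-V/def2-TZVP//B3LYP-D3(BJ)/def2-SVP raises the barrier, counted from the minimum at the reactant end of the path, by 2.1 kcal/mol.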